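`Cl[C:2]#[N+:1][O-:9].C[C:4](c1ncco1)=[S:6]`

On the carbon C4, double-bonded to the sulfur S6, every member carries a methyl group and one further group, the one that varies. The other reactant, `[O-:9][N+:1]#[C:2]Cl`, is shared by all four: a chlorine sits on C2, C2 is triple-bonded to N1, and N1 holds O9. As drawn, O9 bears the negative charge and N1 the positive one. For the oxazol-2-yl member the whole change is drawn as `Cl[C:2]#[N+:1][O-:9].C[C:4](c1ncco1)=[S:6]>>C[C@:4]1(c2ncco2)[O:9][N:1]=[C:2](Cl)[S:6]1`.

What happens to these atoms in all four members? C2-S6 forms and O9-C4 forms, and a ring closes that holds C4, O9, N1, C2 and S6, five atoms in all. S6-C4 drops to a single bond, and C2-N1, drawn triple in the reactant, ends up drawn double. The chlorine stays on C2, and both groups on C4 stay on that carbon.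

Where do the members differ? Only in the second group on C4, which stands directly on a reacting atom. The oxazol-2-yl member, `C[C:4](=[S:6])c1ncco1`, ties C4 to a ring of five atoms, at a ring carbon bonded to both the ring nitrogen and the ring oxygen. The ethyl member, `CC[C:4](C)=[S:6]`, has an ethyl group beside the methyl group. In the methoxymethyl member, `COC[C:4](C)=[S:6]`, the carbon on C4 bears a methoxy oxygen. The methyl member, `C[C:4](C)=[S:6]`, carries two methyl groups on C4. The methyl, ethyl and methoxymethyl groups are open groups joined to C4 through a carbon that bears hydrogens; the oxazol-2-yl group is joined through a ring carbon that bears none.

The drawings leave several questions open. Does a change on C4 alter the barrier? Do the oxazol-2-yl group and the three open groups part ways in any quantity?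

The barrier comes up for answer here. Unless something else is named, an energy here is an electronic energy at ωB97M-V/def2-TZVP on geometries from B3LYP-D3(BJ)/def2-SVP in the gas phase, and a barrier is counted from the separated molecules. In rising order of the barrier in electronic energy above the separated molecules at ωB97M-V/def2-TZVP//B3LYP-D3(BJ)/def2-SVP in the gas phase: the oxazol-2-yl member, 1.8 kcal/mol, and the methoxymethyl member, 1.9 kcal/mol, and the methyl member, 2.0 kcal/mol, and the ethyl member, 2.1 kcal/mol, about the same. Across the four, the calculation finds a range of 0.3 kcal/mol between the lowest and the highest value of the barrier in electronic energy above the separated molecules at ωB97M-V/def2-TZVP//B3LYP-D3(BJ)/def2-SVP in the gas phase in the series.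

What does the reaction energy do across these members? In rising order of the reaction energy in electronic energy between the separate, relaxed molecules of the two sides at ωB97M-V/def2-TZVP//B3LYP-D3(BJ)/def2-SVP in the gas phase: the ethyl member, -58.0 kcal/mol, and the methoxymethyl member, -57.7 kcal/mol, and the methyl member, -57.1 kcal/mol, about the same; the oxazol-2-yl member, -52.8 kcal/mol.

Next come the two new bonds at the saddle point, each at its own end of the forming ring. Take the sulfur end. In rising order of the length of C2-S6 at the transition state: the oxazol-2-yl member, 2.47 Å; the ethyl member, 2.53 Å, and the methyl member, 2.55 Å, and the methoxymethyl member, 2.56 Å, about the same. Now the oxygen end. In rising order of the length of O9-C4 at the transition state: the methoxymethyl member, 2.43 Å, and the methyl member, 2.44 Å, about the same; the ethyl member, 2.49 Å; the oxazol-2-yl member, 2.57 Å.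

One more quantity needs its terms. The bond orders are of Wiberg's kind, in the IAO basis, at B3LYP-D3(BJ)/def2-SVP. How far have the new bonds come at the saddle point? The transition state is early in all four members, and on average the two forming bonds stand at 18% of their change in bond order at the transition state of the oxazol-2-yl member. Among the open groups, on average the two forming bonds stand at 18% of their change in bond order at the transition state of the methyl member, and on average the two forming bonds stand at 18% of their change in bond order at the transition state of the ethyl member. Turning to the group with the methoxy oxygen, on average the two forming bonds stand at 18% of their change in bond order at the transition state of the methoxymethyl member.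

How evenly do the two new bonds share the change? In rising order of the synchronicity at the transition state: the oxazol-2-yl member, 0.74; the ethyl member, 0.90, and the methyl member, 0.93, and the methoxymethyl member, 0.94, about the same. For the methoxymethyl group in particular, C2-S6 and O9-C4 are about equally far along at the transition state of the methoxymethyl member.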